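On seeing `[CH3:1][CH2:3][NH:8][NH2:2]` drawn beside its two fragments, the forecaster thought of a fragmentation in which a hydrogen crosses a ring of reacting atoms while a carbon-carbon bond gives way. The drawn structures fix the bookkeeping. H2 sits on the terminal nitrogen N2. C1 is the methyl carbon, joined to C3, and C3 is joined to N8. On the way to `[CH4:1]` and `[H]/[N:2]=[NH+:8]\[CH2-:3]`, N2-H2 breaks, C3-C1 breaks and C1-H2 forms. The product `[H]/[N:2]=[NH+:8]\[CH2-:3]` is drawn with a formal negative charge on C3 and a formal positive charge on N8.

The forecaster reasoned that a charge-separated product of this kind would be costly to make. It reasoned that the barrier should therefore stand above an already demanding reaction energy. The methyl carbon was thought to be a poor acceptor for a hydrogen. In the forecaster's mistaken view the negative carbon would be supported only by the neighbouring positive nitrogen, whereas its charge is in fact also delocalised onto N2. The forecaster judged that the nitrogen lone pairs would help the new nitrogen-nitrogen double bond, but that this help would not offset the cost of breaking two sigma bonds at once. A very high barrier was expected. For the geometry, the forecaster argued that so costly a step should have a transition state that looks like the products. The hydrogen was expected to stand closer to C1 than to N2, and the transition state was expected to be late.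

The geometry comes first in what the calculation gives. The hydrogen starts from N2-H2 at 1.03 Å at the reactant end of the path, and the carbon-carbon bond from C3-C1 at 1.53 Å. The reacting atoms at the saddle point form a ring of five atoms. In the optimised saddle point the departing bond appears as N2-H2 at 1.26 Å at the transition state. On this distance, the forecast of 1.40 Å for N2-H2 is 0.14 Å longer than the calculated value and counts as a hit. The bond toward the methyl carbon is found as C1-H2 at 1.47 Å, to be set beside C1-H2 at 1.10 Å at the product end of the path. The blind forecast of 1.35 Å for C1-H2 at the transition state is 0.12 Å shorter than the calculated value and counts as a hit. Even so, the guess that the hydrogen would stand closer to C1 than to N2 at the transition state does not hold. The same structure has C3-C1 at 2.46 Å.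

The height of the saddle point is the next question, and a convention is needed for it: barriers are counted from the minimum at the reactant end of the path; unless something else is named they are given in electronic energy, in the gas phase, at ωB97M-V/def2-TZVP//B3LYP-D3(BJ)/def2-SVP. The climb from `CCNN` comes out as a barrier of 77.4 kcal/mol in electronic energy above the minimum at the reactant end of the path at ωB97M-V/def2-TZVP//B3LYP-D3(BJ)/def2-SVP in the gas phase. Regarding that energy, the blind forecast of 75.0 kcal/mol for the barrier in electronic energy above the minimum at the reactant end of the path at ωB97M-V/def2-TZVP//B3LYP-D3(BJ)/def2-SVP in the gas phase lies 2.4 kcal/mol under the calculated value.

What remains is the place of the saddle point between the two ends of the path. For the quantities used here, charges are IAO charges and bond orders are Wiberg bond orders in the IAO basis, at B3LYP-D3(BJ)/def2-SVP. The three bonds that are made or broken can be taken one at a time: C3-C1 stands at 63% of its change in bond order at the transition state, C1-H2 stands at 45% of its change in bond order, and N2-H2 stands at 44% of its change in bond order. As a summary of these, the three forming and breaking bonds have made 50% of their change in bond order on average. The computed structure also carries a synchronicity of 0.88 at the transition state, and the path runs in one stage. As to where the saddle point lies, the blind forecast that the transition state would be late does not hold: this is a central transition state.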